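Let us start with what the drawing gives us. In `C1CCN([C:2]([CH2:5][CH2:7][CH:4]=[CH2:8])=[CH2:6])C1` the pyrrolidine nitrogen sits on C2, and C2 also carries the methylene end C6 by a double bond and the methylene C5 by a single bond. C5 is joined to C7, C7 to C4, and C4 bears the other terminal methylene, C8. C4 itself carries only hydrogen.

Now we push the bonds round. C8-C6 forms and C7-C5 breaks. C4-C7 rises to a double bond, and so does C5-C2. C8-C4 drops to a single bond, and C2-C6 does too. The reacting atoms form a ring of six atoms at the saddle point, a chair. What we draw on the right, `C1CCN([C:2](=[CH2:5])[CH2:6][CH2:8][CH:4]=[CH2:7])C1`, is the same molecule with its labels permuted.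

Before we look at any energy, we note what a forecaster made of this from the structures alone. The forecaster reasoned that identical connectivity on both sides should leave the two lowest minima identical, so that nothing should be gained or spent overall. For the height of the saddle point, it reasoned from the unsubstituted parent rearrangement through a chair. The forecaster thought that the nitrogen on C2 would stabilise partial radical character developing there. It expected this to bring the saddle point down from the parent by several units.

We need a convention next: what follows is electronic energy at ωB97M-V/def2-TZVP on geometries from B3LYP-D3(BJ)/def2-SVP in the gas phase wherever nothing else is named, with each barrier counted from the reactant at its lowest located minimum. On the balance between the two sides, the blind forecast of 0.0 kcal/mol for the reaction energy in electronic energy between the separate, relaxed molecules of the two sides at ωB97M-V/def2-TZVP//B3LYP-D3(BJ)/def2-SVP in the gas phase came out exactly right, which counts as a hit. For the climb to the chair, the calculation gives a 36.6 kcal/mol barrier in electronic energy above the reactant at its lowest located minimum at ωB97M-V/def2-TZVP//B3LYP-D3(BJ)/def2-SVP in the gas phase. The blind forecast of 29.0 kcal/mol for the barrier in electronic energy above the reactant at its lowest located minimum at ωB97M-V/def2-TZVP//B3LYP-D3(BJ)/def2-SVP in the gas phase came out 7.6 kcal/mol too low.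

That is one way of quoting this saddle point, and we have others on the board. With other levels, keeping the structures of the saddle point and of the minima on both sides as B3LYP-D3(BJ)/def2-SVP gave them, the barrier in electronic energy above the reactant at its lowest located minimum in the gas phase is 31.7 kcal/mol at B3LYP-D3(BJ)/def2-SVP, 33.6 kcal/mol at M06-2X/6-311+G(d,p), 33.1 kcal/mol at M06-2X/6-31G(d), 35.6 kcal/mol at ωB97X-D/def2-TZVP and 36.6 kcal/mol at ωB97M-V/def2-TZVP. Step by step against the geometry's own level, going from B3LYP-D3(BJ)/def2-SVP to M06-2X/6-31G(d)//B3LYP-D3(BJ)/def2-SVP, in electronic energy in the gas phase, raises the barrier, counted from the reactant at its lowest located minimum, by 1.4 kcal/mol. With the other basis for that functional, going from B3LYP-D3(BJ)/def2-SVP to M06-2X/6-311+G(d,p)//B3LYP-D3(BJ)/def2-SVP, in electronic energy in the gas phase, raises the barrier, counted from the reactant at its lowest located minimum, by 1.9 kcal/mol. Then, going from B3LYP-D3(BJ)/def2-SVP to ωB97X-D/def2-TZVP//B3LYP-D3(BJ)/def2-SVP, in electronic energy in the gas phase, raises the barrier, counted from the reactant at its lowest located minimum, by 3.9 kcal/mol.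

The medium comes last. For toluene, going from the gas phase to a conductor-like polarizable continuum model of toluene at B3LYP-D3(BJ)/def2-SVP, in electronic energy, moves the barrier, counted from the reactant at its lowest located minimum, by 0.5 kcal/mol, which counts as about the same, while going from the gas phase to the SMD (solvation model based on density) continuum model of toluene at B3LYP-D3(BJ)/def2-SVP, in electronic energy, lowers the barrier, counted from the reactant at its lowest located minimum, by 1.6 kcal/mol. For acetonitrile, going from the gas phase to a conductor-like polarizable continuum model of acetonitrile at B3LYP-D3(BJ)/def2-SVP, in electronic energy, moves the barrier, counted from the reactant at its lowest located minimum, by 1.0 kcal/mol, which counts as about the same, and going from the gas phase to the SMD (solvation model based on density) continuum model of acetonitrile at B3LYP-D3(BJ)/def2-SVP, in electronic energy, lowers the barrier, counted from the reactant at its lowest located minimum, by 2.3 kcal/mol.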